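`CCC[C@H:7]1[CH2:4][C:6](=O)[O:2]1>>CCC[CH:7]=[CH2:4].O=[C:6]=[O:2]`

`O=C(C(F)(F)F)[C@@H:7]1[CH2:4][C:6](=O)[O:2]1>>O=[C:6]=[O:2].O=C(C(F)(F)F)[CH:7]=[CH2:4]`

As drawn, from left to right, either reaction is a loss of carbon dioxide from a beta-lactone ([2+2] cycloreversion to an alkene).

What stays the same in the propyl member and the trifluoroacetyl member is the ring: a four-membered lactone of three carbons and one oxygen, with one ring carbon carrying a carbonyl oxygen. In that ring, C6 is the carbonyl carbon and O2 is the ring oxygen bonded to it. C7 is the carbon on the other side of O2, and C4 is a methylene bonded to both C6 and C7. In both reactions two ring bonds break, C4-C6 and C7-O2, and the ring comes apart into two molecules. C4-C7 rises to a double bond, and O2-C6 rises to a double bond. The one group that is changed sits on C7, a ring atom itself and one end of the breaking bond C7-O2. In the propyl member, C7 carries a straight chain of three carbons. In the trifluoroacetyl member, C7 carries a ketone carbonyl whose carbon bears a trifluoromethyl group. Each reaction gives carbon dioxide, built from C6, O2 and the carbonyl oxygen on C6, and an alkene whose methylene end is C4 and whose other end, C7, still bears the group.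

The barriers are given at B3LYP-D3(BJ)/def2-SVP, in the gas phase, all of them; two barriers that lie 1.0 kcal/mol or less apart count as too close to call; both kinds of energy rest on the geometries computed at B3LYP-D3(BJ)/def2-SVP, and the harmonic frequencies are computed there too; a barrier means, for both members, the height above the reactant at its lowest located minimum; the free energies are for 298.15 K, each molecule taken as an ideal gas at 1 atm.

In electronic energy the barrier is 36.0 kcal/mol for the propyl member and 39.3 kcal/mol for the trifluoroacetyl member; between the two lies a gap of 3.3 kcal/mol, the propyl member being the lower.

The propyl member comes to a barrier of 32.6 kcal/mol in free energy, the trifluoroacetyl member to one of 36.3 kcal/mol; the propyl member's is the lower by 3.7 kcal/mol.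

The propyl member's barrier moves by -3.4 kcal/mol from electronic energy to free energy, the trifluoroacetyl member's by -3.0 kcal/mol; with its sign, as the trifluoroacetyl member's barrier less the propyl member's, the gap reads +3.3 kcal/mol and then +3.7 kcal/mol: a move of 0.4 kcal/mol.

For the 196 pairs counted in this class, which 106 reactions make up, the sizes of the moves have these medians: 3.1 kcal/mol for a barrier, 0.3 kcal/mol for a gap; for eight of ten gaps the move is 0.7 kcal/mol or less; counted over the 151 pairs whose gap is called in electronic energy: the same order in free energy in 142, the other order in none, too close to call in 9; this pair is among those counted.

As for a further pair of this class, the gap in electronic energy carries over to free energy as it is, within 0.7 kcal/mol in eight cases of ten; a barrier by itself moves by 3.1 kcal/mol in the median, at least twice as far as a gap (0.3 kcal/mol); none of these numbers says how accurate the harmonic treatment is.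

Worked on this pair: a move of 0.4 kcal/mol, within the allowance of 0.7 kcal/mol; and the order stands: the lower barrier is the propyl member's in electronic energy and in free energy.

How often such an estimate holds was counted on some computed cases of the class; for further cases it may hold less often.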